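The bonds to be made and broken are named by the labels of `O=[S:9]1(=O)[CH2:8][CH:4]=[CH:6][C@@H:1]1C1CC1>>O=[S:9]=O.C1CC1/[CH:1]=[CH:6]\[CH:4]=[CH2:8]`. C8-S9 and C1-S9 break, C8-C4 and C6-C1 each rise to a double bond, and C4-C6 drops to a single bond. The step drawn here, read from left to right, is a cheletropic loss of sulfur dioxide from a 3-sulfolene to a diene.

The reactant is a five-membered ring of S9, C8, C4, C6 and C1. S9 is a sulfone sulfur: it carries two oxygen atoms by double bonds and is joined to the two ring carbons C8 and C1. C8 is a methylene carbon, bearing two hydrogens beside its bonds to S9 and C4. C1 bears one hydrogen and a cyclopropyl group, and it is the one stereocentre of the molecule as drawn. C4 and C6 each bear one hydrogen and are joined by the ring's double bond. The two carbon atoms that part from S9 are therefore unlike: a methylene on one side, a methine with a cyclopropyl group on the other. The cyclopropyl ring is drawn the same on both sides of the arrow, and the two oxygen atoms remain on S9.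

On the product side S9 stands free with its two oxygen atoms, as sulfur dioxide. The other product is an open chain of four carbons with double bonds at C8-C4 and C6-C1. C8 is now a terminal methylene, and C1 is a stereocentre no longer: it bears its hydrogen and the cyclopropyl group on a double bond, with the cyclopropyl group drawn cis to C4 across C6-C1.

Electronic energies in the gas phase, barriers from the reactant at its lowest located minimum; both levels on geometries from B3LYP-D3(BJ)/def2-SVP. 33.4 kcal/mol at M06-2X/def2-TZVP, 36.0 kcal/mol at ωB97M-V/def2-TZVP: this step's barrier moves by +2.6 kcal/mol between the two. Among the 477 steps of its class computed alike the median move is +2.1 kcal/mol; between +1.7 kcal/mol and +2.7 kcal/mol lie eight of ten: this step lies inside that span. Add the class's median to a barrier at M06-2X/def2-TZVP: in eight of ten or more of these steps the sum lay within 0.6 kcal/mol of the barrier at ωB97M-V/def2-TZVP; on a next step of the class allow for as much. Tried on this step: 35.5 kcal/mol expected, 36.0 kcal/mol found at ωB97M-V/def2-TZVP: off by 0.5 kcal/mol, inside the allowance.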